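Let us look at the groups first. In `N#C[C:1]#[CH:2]` a cyano group sits on C1, and C2 carries one hydrogen. In `CCC[C:9]([CH:4]=[CH2:3])=[CH2:8]` a propyl chain sits on C9, which is joined to the methylene end C8 and to C4, and C4 carries the other methylene end, C3. We write the whole step as `CCC[C:9]([CH:4]=[CH2:3])=[CH2:8].N#C[C:1]#[CH:2]>>CCC[C:9]1=[CH:4][CH2:3][C:1](C#N)=[CH:2][CH2:8]1`. The new bonds are C3-C1 and C8-C2. C4-C9 rises to a double bond, while C3-C4 and C9-C8 drop to single bonds and C1-C2 drops from a triple to a double bond. The product `CCC[C:9]1=[CH:4][CH2:3][C:1](C#N)=[CH:2][CH2:8]1` holds a ring of six carbons, with the cyano group on C1 and the propyl chain on C9.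

The step drawn here, read from left to right, is a Diels-Alder reaction with an alkyne as the dienophile.

How high is the climb, and how much comes back at the end? The forecaster reasoned that the cyano group lowers the accepting orbital of the alkyne. It reasoned that the propyl group raises the donor orbital of the diene a little. The forecaster expected the diene to pay for rotating from its extended form into the cisoid one, and that cost would count toward the barrier. The forecaster thought alkynes somewhat poorer partners than comparably activated alkenes. The forecaster argued that two pi bonds are traded for two new sigma bonds, so the step should be strongly downhill. It expected the lost conjugation between the cyano group and the alkyne to trim that release slightly.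

Now we fix our terms. Here the level is ωB97M-V/def2-TZVP//B3LYP-D3(BJ)/def2-SVP in the gas phase, energies are told in electronic energy and a barrier is measured from the separated molecules, save where something else is named. The calculation gives a barrier of 18.8 kcal/mol above the separated molecules, in electronic energy at ωB97M-V/def2-TZVP//B3LYP-D3(BJ)/def2-SVP in the gas phase. The blind forecast of 22.0 kcal/mol for the barrier in electronic energy above the separated molecules at ωB97M-V/def2-TZVP//B3LYP-D3(BJ)/def2-SVP in the gas phase lies 3.2 kcal/mol over the calculated value.

We now walk through the kinds of energy at that same saddle point. Zero-point energy brings us to a barrier of 19.6 kcal/mol above the separated molecules, in electronic energy with zero-point energy at ωB97M-V/def2-TZVP//B3LYP-D3(BJ)/def2-SVP in the gas phase. Enthalpy gives a barrier of 19.0 kcal/mol above the separated molecules, in enthalpy at ωB97M-V/def2-TZVP//B3LYP-D3(BJ)/def2-SVP in the gas phase. Free energy comes next, with a barrier of 30.3 kcal/mol above the separated molecules, in free energy (harmonic, 1 atm) at ωB97M-V/def2-TZVP//B3LYP-D3(BJ)/def2-SVP in the gas phase. At B3LYP-D3(BJ)/def2-SVP in the gas phase, free energy (harmonic, 1 atm) in place of electronic energy raises the barrier, counted from the separated molecules, by 11.5 kcal/mol. Treating the low modes separately, we write a barrier of 30.9 kcal/mol above the separated molecules, in free energy (low modes after Grimme, 1 atm) at ωB97M-V/def2-TZVP//B3LYP-D3(BJ)/def2-SVP in the gas phase. The standard state of a free energy says at what concentration or pressure each species is counted: the molar convention for dissolved species, a fixed pressure for a gas. On the molar convention we have a barrier of 28.4 kcal/mol above the separated molecules, in free energy (harmonic, 1 M) at ωB97M-V/def2-TZVP//B3LYP-D3(BJ)/def2-SVP in the gas phase, and with the low modes treated separately as well, a barrier of 29.0 kcal/mol above the separated molecules, in free energy (low modes after Grimme, 1 M) at ωB97M-V/def2-TZVP//B3LYP-D3(BJ)/def2-SVP in the gas phase.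

Next we hold the geometries fixed and swap functional and basis. The barrier in electronic energy above the separated molecules in the gas phase, always with the saddle point and the minima on both sides as optimised at B3LYP-D3(BJ)/def2-SVP, comes to 12.2 kcal/mol at B3LYP-D3(BJ)/def2-SVP, 11.0 kcal/mol at B3LYP-D3(BJ)/6-31G(d), 18.0 kcal/mol at ωB97X-D/6-311+G(d,p) and 18.8 kcal/mol at ωB97M-V/def2-TZVP. In electronic energy in the gas phase, the change from B3LYP-D3(BJ)/def2-SVP to B3LYP-D3(BJ)/6-31G(d)//B3LYP-D3(BJ)/def2-SVP lowers the barrier, counted from the separated molecules, by 1.2 kcal/mol. In electronic energy in the gas phase, the change from B3LYP-D3(BJ)/def2-SVP to ωB97X-D/6-311+G(d,p)//B3LYP-D3(BJ)/def2-SVP raises the barrier, counted from the separated molecules, by 5.8 kcal/mol.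

Continuum solvents come last. The barrier, counted from the separated molecules, moves by 0.6 kcal/mol on the way from the gas phase into a conductor-like polarizable continuum model of toluene, at B3LYP-D3(BJ)/def2-SVP, in electronic energy: the two values count as about the same. The barrier, counted from the separated molecules, falls by 1.2 kcal/mol on the way from the gas phase into a conductor-like polarizable continuum model of acetonitrile, at B3LYP-D3(BJ)/def2-SVP, in electronic energy. The barrier, counted from the separated molecules, falls by 2.0 kcal/mol on the way from the gas phase into the SMD (solvation model based on density) continuum model of acetonitrile, at B3LYP-D3(BJ)/def2-SVP, in electronic energy.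

Where does the step lead? The path ends with a -68.1 kcal/mol reaction energy between the minima at the two ends of the path, in electronic energy at ωB97M-V/def2-TZVP//B3LYP-D3(BJ)/def2-SVP in the gas phase. The geometry's own functional gives a -67.6 kcal/mol reaction energy between the minima at the two ends of the path, in electronic energy at B3LYP-D3(BJ)/def2-SVP in the gas phase. The relaxed partners show a -69.6 kcal/mol reaction energy between the separate, relaxed molecules of the two sides, in electronic energy at ωB97M-V/def2-TZVP//B3LYP-D3(BJ)/def2-SVP in the gas phase. As for the reaction energy, the blind forecast of -53.0 kcal/mol for the reaction energy in electronic energy between the separate, relaxed molecules of the two sides at ωB97M-V/def2-TZVP//B3LYP-D3(BJ)/def2-SVP in the gas phase lies 16.6 kcal/mol over the calculated value.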